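In `FC(F)[C:7]#[N+:4][S-:8].C[C:1]1=[CH:5]CCC1=O>>C[C@:1]12C(=O)CC[C@H:5]1[C:7](C(F)F)=[N:4][S:8]2`, C7 carries a difluoromethyl group and a triple bond to N4; N4 bears a formal positive charge and S8, at the end of the chain, a formal negative one. On the other side, C1 carries a methyl group and the carbonyl carbon, while C5 carries one hydrogen and a ring methylene group. The alkene lies in a five-membered ring that also holds the ketone. Reading the two sides against each other, C7-C5 forms, S8-C1 forms, C7-N4 drops to a double bond and C5-C1 drops to a single bond. The product has a second five-membered ring, which holds the sulfur and the nitrogen. As drawn, from left to right, this step is a 1,3-dipolar cycloaddition of a nitrile sulfide to an alkene.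

How high is the barrier of this step? To which kind of energy does that number belong, and from which starting point is it counted? One saddle point carries several correct answers. A first number needs a convention. Energies are given in electronic energy at ωB97M-V/def2-TZVP//B3LYP-D3(BJ)/def2-SVP in the gas phase, unless something else is named, and a barrier is counted from the separated molecules. On that footing the step has a barrier of 5.9 kcal/mol in electronic energy above the separated molecules at ωB97M-V/def2-TZVP//B3LYP-D3(BJ)/def2-SVP in the gas phase.

What does each further term do to this number? Zero-point energy is the energy that the vibrations of a molecule keep even in their lowest state. Going from electronic energy to electronic energy with zero-point energy at B3LYP-D3(BJ)/def2-SVP in the gas phase moves the barrier, counted from the separated molecules, by 0.9 kcal/mol, which counts as about the same. The step then has a barrier of 6.8 kcal/mol in electronic energy with zero-point energy above the separated molecules at ωB97M-V/def2-TZVP//B3LYP-D3(BJ)/def2-SVP in the gas phase. Enthalpy comes next, and here the step has a barrier of 6.5 kcal/mol in enthalpy above the separated molecules at ωB97M-V/def2-TZVP//B3LYP-D3(BJ)/def2-SVP in the gas phase. In free energy the step has a barrier of 20.2 kcal/mol in free energy (harmonic, 1 atm) above the separated molecules at ωB97M-V/def2-TZVP//B3LYP-D3(BJ)/def2-SVP in the gas phase. Going from electronic energy to free energy (harmonic, 1 atm) at B3LYP-D3(BJ)/def2-SVP in the gas phase raises the barrier, counted from the separated molecules, by 14.3 kcal/mol. The treatment of low modes is a further choice, and after Grimme the step has a barrier of 20.6 kcal/mol in free energy (low modes after Grimme, 1 atm) above the separated molecules at ωB97M-V/def2-TZVP//B3LYP-D3(BJ)/def2-SVP in the gas phase. The standard state comes at the end of the series. The harmonic treatment with the changed standard state gives a barrier of 18.3 kcal/mol in free energy (harmonic, 1 M) above the separated molecules at ωB97M-V/def2-TZVP//B3LYP-D3(BJ)/def2-SVP in the gas phase. The treatment after Grimme with the changed standard state gives a barrier of 18.7 kcal/mol in free energy (low modes after Grimme, 1 M) above the separated molecules at ωB97M-V/def2-TZVP//B3LYP-D3(BJ)/def2-SVP in the gas phase.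

So far every number has used the separated molecules as its zero. What does the count look like from a second zero? The saddle point shows a barrier of 10.4 kcal/mol in electronic energy above the complex of the two partners at ωB97M-V/def2-TZVP//B3LYP-D3(BJ)/def2-SVP in the gas phase. In enthalpy the same zero yields a barrier of 9.6 kcal/mol in enthalpy above the complex of the two partners at ωB97M-V/def2-TZVP//B3LYP-D3(BJ)/def2-SVP in the gas phase. The free-energy counterpart is a barrier of 13.5 kcal/mol in free energy (harmonic, 1 atm) above the complex of the two partners at ωB97M-V/def2-TZVP//B3LYP-D3(BJ)/def2-SVP in the gas phase. How far apart do the two zeros lie? Counted from the complex of the two partners the barrier in electronic energy at B3LYP-D3(BJ)/def2-SVP in the gas phase is 7.9 kcal/mol higher than counted from the separated molecules. The depth of the complex is no sharp number here: in a double-zeta basis close partners borrow each other's basis functions, and that lowers both the complex and the transition state by a few kcal/mol against the separated molecules.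

Where does the step lead? The step has a -40.3 kcal/mol reaction energy in electronic energy between the minima at the two ends of the path at B3LYP-D3(BJ)/def2-SVP in the gas phase. It has a -50.8 kcal/mol reaction energy in electronic energy between the minima at the two ends of the path at ωB97M-V/def2-TZVP//B3LYP-D3(BJ)/def2-SVP in the gas phase.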